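Notes to self on one cycloaddition, forecast against calculation. What the forecaster could see: the two drawn reactants, the drawn product, the list of bonds that change, and the method that was going to be used. What stayed hidden from it: every energy, every length, every bond order. The whole step is `[CH:4]#[N+:7][O-:1].O=C/[CH:9]=[CH:3]/c1ccco1>>O=C[C@H:9]1[CH:4]=[N:7][O:1][C@@H:3]1c1ccco1`.

Reading the drawing myself. Partner A is `[CH:4]#[N+:7][O-:1]`, which bears O1, C4 and N7, and partner B is `O=C/[CH:9]=[CH:3]/c1ccco1`, which bears C3 and C9. In partner A the three labelled atoms stand in a row, C4 joined to N7 and N7 joined to O1, with a formal plus on N7 and a formal minus on O1. In partner B the alkene carbon C9 bears the aldehyde group and the alkene carbon C3 bears the furyl ring. Two bonds are new in the product: C4-C9 forms and O1-C3 forms. C9-C3 drops to a single bond, and C4-N7 drops from a triple to a double bond. The product ring has five atoms, namely O1, N7, C4, C9 and C3, and the aldehyde group and the furyl ring remain on neighbouring ring carbons.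

Now the forecast, cut down to what it committed to. The forecaster reasoned that the two new bonds would form in a single event but not to the same degree. It reasoned that C9, next to the aldehyde group, would be the natural target for the carbon end of partner A. The forecaster thought that the furyl ring could steady a developing positive charge on C3 while O1 came in less tightly. From this it expected the carbon-carbon contact to be the tighter of the two at the transition state. On the barrier, the forecaster argued that partner A should be a reactive species, but that the furyl ring would blunt the alkene's appetite for it. It also reasoned, mistakenly, that joining C4 to the carbon next to the aldehyde group would cost some polar stabilisation; this is in fact the polarity-matched orientation, with the nucleophilic O1 meeting the electrophilic C3. The forecaster assumed that the complex of the two partners would lie somewhat below the separated molecules, and that the climb should be counted from there. On the look of the saddle point, the forecaster judged that both forming bonds would still be stretched while the ring would already be taking shape, and it guessed a central transition state.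

On to the calculation, geometry before energy. At the saddle point the reacting atoms form a ring of five atoms, and the aldehyde's carbonyl group is turned s-trans to the reacting C9-C3 double bond. The optimised saddle point has C4-C9 measuring 2.12 Å at the transition state. On that distance, the forecast of 2.18 Å for C4-C9 came out 0.06 Å too long, which counts as a hit. For scale, the same pair ends up with C4-C9 measuring 1.51 Å at the product end of the path. The other contact comes out with O1-C3 measuring 2.44 Å at the transition state. The forecast of 2.40 Å for O1-C3 came out 0.04 Å too short, which counts as a hit. This pair finishes with O1-C3 measuring 1.47 Å at the product end of the path. The vibration that carries the system over the top shows a single imaginary frequency of 422i cm-1, and within it C4-C9 makes up 81% of the stretching of the two forming bonds in the imaginary mode.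

How far has the bonding come at that point? A convention to fix beforehand: the charges are IAO charges and the bond orders are of Wiberg's kind, in the IAO basis, at B3LYP-D3(BJ)/def2-SVP. Bond by bond, C4-C9 has covered 34% of the way to its product bond order at the transition state, and O1-C3 has covered 21% of the way to its product bond order. Averaged, the two forming bonds have made 27% of their change in bond order on average. Where that puts the saddle point on the path: the blind forecast that the transition state would be central does not hold: the saddle point is early.

What does it cost to bring each partner into its saddle-point shape? Energy convention for everything below: the level is ωB97M-V/def2-TZVP//B3LYP-D3(BJ)/def2-SVP in the gas phase and the energies are given in electronic energy with zero-point energy, unless something else is named; a barrier is counted from the complex of the two partners. Splitting the saddle point into its fragments, the electronic distortion energy of partner B at B3LYP-D3(BJ)/def2-SVP in the gas phase, 4.5 kcal/mol, is smaller than that of partner A, 18.5 kcal/mol. Set against these costs stands an electronic interaction energy of -13.9 kcal/mol between the two distorted partners at the transition state at B3LYP-D3(BJ)/def2-SVP in the gas phase.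

Finally the height of the climb, method by method, so that I can see the spread when I come back to these notes: on the geometries optimised at B3LYP-D3(BJ)/def2-SVP, the saddle point's and those of the minima on both sides, the barrier in electronic energy with zero-point energy above the complex of the two partners in the gas phase comes to 18.0 kcal/mol at B3LYP-D3(BJ)/def2-SVP, 20.5 kcal/mol at B3LYP/6-31G(d), 18.1 kcal/mol at B3LYP-D3(BJ)/def2-TZVP, 21.3 kcal/mol at ωB97X-D/def2-TZVP and 19.6 kcal/mol at ωB97M-V/def2-TZVP. The reference value I keep is a barrier in electronic energy with zero-point energy above the complex of the two partners at ωB97M-V/def2-TZVP//B3LYP-D3(BJ)/def2-SVP in the gas phase that comes to 19.6 kcal/mol. As for the barrier, the blind forecast of 16.0 kcal/mol for the barrier in electronic energy with zero-point energy above the complex of the two partners at ωB97M-V/def2-TZVP//B3LYP-D3(BJ)/def2-SVP in the gas phase came out 3.6 kcal/mol too low.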